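`COC(=O)C[C:2](=[CH2:4])[CH2:5][S@@:8](C)=[O:9]>>COC(=O)C[C:2]([CH2:4][O:9][S:8]C)=[CH2:5]` and `CC(C)[C:2](=[CH2:4])[CH2:5][S@@:8](C)=[O:9]>>CC(C)[C:2]([CH2:4][O:9][S:8]C)=[CH2:5]`.

Read from left to right, both reactions drawn here are of one class: each is a [2,3]-sigmatropic rearrangement of an allylic sulfoxide or selenoxide (the Mislow-Evans type).

One thing differs between the two structures: the group on C2, a (methoxycarbonyl)methyl group in the (methoxycarbonyl)methyl member and an isopropyl group in the isopropyl member. Each reactant is an allyl methyl sulfoxide: S8 carries a methyl group and O9 and is bonded to the methylene C5; C5 is bonded to C2, and C2 is double-bonded to the terminal methylene C4. In both members C4-O9 forms and C5-S8 breaks in the same step. C2-C5 rises to a double bond, C4-C2 drops to a single bond, and S8-O9 drops to a single bond. The reacting atoms C4, C2, C5, S8 and O9 form a ring of five atoms at the transition state. The varied group sits on C2, which keeps its three neighbours throughout; C2 is next to C4, which gains a bond to oxygen, and next to C5, which loses its bond to sulfur. In the (methoxycarbonyl)methyl member a methylene links C2 to the methyl ester; in the isopropyl member C2 bears a carbon with two methyl groups. Each product is an allylic sulfenate ester: O9 joins C4 to S8, S8 keeps its methyl group, and C5 is the new terminal methylene.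

Each structure is the one optimised in the gas phase, and the solvent model is laid on it by a single point; gaps of 1.0 kcal/mol or less are left uncalled; a barrier means, for both members, the height above the reactant at its lowest located minimum; all barriers here are electronic energies from one level, B3LYP-D3(BJ)/def2-SVP.

In the gas phase one finds a barrier of 15.8 kcal/mol for the (methoxycarbonyl)methyl member and of 13.7 kcal/mol for the isopropyl member, a gap of 2.1 kcal/mol with the isopropyl member as the lower.

The (methoxycarbonyl)methyl member comes to a barrier of 18.7 kcal/mol in a conductor-like polarizable continuum model of acetonitrile, the isopropyl member to one of 16.9 kcal/mol: the isopropyl member has the lower one, by 1.8 kcal/mol.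

From the gas phase to the conductor-like model of acetonitrile the (methoxycarbonyl)methyl member's barrier moves by +2.9 kcal/mol and the isopropyl member's by +3.2 kcal/mol; the gap, the isopropyl member's barrier less the (methoxycarbonyl)methyl member's, goes from -2.1 kcal/mol to -1.8 kcal/mol: a move of 0.3 kcal/mol.

For the 156 pairs counted in this class, which 125 reactions make up, a barrier's move has a median size of 2.8 kcal/mol, a gap's move one of 0.5 kcal/mol, and eight of ten gaps move by no more than 1.2 kcal/mol; 86 of the pairs have a gap that is called in the gas phase: in the conductor-like model of acetonitrile the order is kept in 73 of these, turned round in none and too close to call in 13; the count holds this pair too.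

Should a further pair of this class come up, carry the gap over from the gas phase to the conductor-like model of acetonitrile unchanged and allow 1.2 kcal/mol, which covers eight cases of ten; the barriers themselves move at least twice as far: 2.8 kcal/mol in the median against 0.5 kcal/mol; these numbers leave aside how near the continuum model comes to the truth.

This pair's own move of the gap, 0.3 kcal/mol, lies within the 1.2 kcal/mol of eight in ten; the order of the two holds, with the isopropyl member the lower in the gas phase as in the conductor-like model of acetonitrile.

How often such an estimate holds was counted on some computed cases of the class; for further cases it may hold less often.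

On the same geometries the more reliable ωB97M-V/def2-TZVP gives gas-phase barriers of 29.9 kcal/mol for the (methoxycarbonyl)methyl member and 28.2 kcal/mol for the isopropyl member.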